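In `O=[C:6]=[C:1](F)F.COC(C)(C)[C:8]#[CH:9]>>COC(C)(C)[C:8]1=[CH:9][C:1](F)(F)[C:6]1=O`, two new bonds have to be made, C1-C9 and C6-C8. Nothing is broken outright: C1-C6 drops to a single bond, and C8-C9, drawn triple on the left, is drawn double on the right. As drawn, from left to right, this step is a [2+2] cycloaddition of a ketene with an alkyne to a cyclobutenone. Partner A is `O=[C:6]=[C:1](F)F`, which bears C1 and C6, and partner B is `[CH:9]#[C:8]C(C)(C)OC`, which bears C8 and C9. Around the reacting atoms, C1 carries two fluorines and C6 carries the oxygen, while C8 carries a carbon with two methyl groups and a methoxy group, and C9 carries one hydrogen. The drawing leaves several questions open. Do the two new bonds grow in step? Which partner gives electrons to the other? What does it cost to bring each partner into shape, and how high is the barrier?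

The optimised saddle point has a single imaginary frequency of 285i cm-1 and C1-C9 at 2.74 Å and C6-C8 at 1.98 Å at the transition state. The closed ring has a C1-C9 distance of 1.52 Å at the product end of the path and a C6-C8 distance of 1.50 Å. For what follows, the charges are IAO charges and the bond orders are of Wiberg's kind, in the IAO basis, at B3LYP-D3(BJ)/def2-SVP. How far has each new bond come at the saddle point? The calculation finds a bond order of 0.33 for C6-C8 at the transition state and a bond order of 0.09 for C1-C9. The two multiple bonds stand at a bond order of 1.48 for C1-C6 and a bond order of 2.48 for C8-C9. In terms of progress, C6-C8 has covered 32% of the way to its product bond order, while C1-C9 has covered 9% of the way to its product bond order. Along the path C1-C9 lags behind C6-C8. Does an intermediate stand between the two bond formations? The path runs in two stages through a single transition state, with no minimum between them. Where between reactants and product does the saddle point lie? The transition state is early, and the two forming bonds have made 21% of their change in bond order on average at the transition state.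

Energies now enter, and here the level is ωB97X-D/def2-SVP//B3LYP-D3(BJ)/def2-SVP in the gas phase, energies are told in electronic energy and a barrier is measured from the separated molecules, save where something else is named. Which way do electrons move? The frontier orbitals offer two pairings, and the gap from the HOMO of partner A to the LUMO of partner B at B3LYP-D3(BJ)/def2-SVP, 7.4 eV, is larger than the gap from the HOMO of partner B to the LUMO of partner A at B3LYP-D3(BJ)/def2-SVP, 4.4 eV. The charges at the saddle point give the direction: partner B has given up 0.22 e of charge at the transition state, and partner A has taken up 0.22 e of charge at the transition state.

What does the change of shape cost each partner, and what does their contact return? The 15.2 kcal/mol of electronic energy to distort partner A, the 3.4 kcal/mol of electronic energy to distort partner B and the electronic interaction energy of -16.4 kcal/mol between them add up to the barrier of 2.2 kcal/mol in electronic energy above the separated molecules at B3LYP-D3(BJ)/def2-SVP in the gas phase. How high is the climb on the energies used throughout this discussion? The calculation arrives at a barrier that comes to 5.5 kcal/mol above the separated molecules, in electronic energy at ωB97X-D/def2-SVP//B3LYP-D3(BJ)/def2-SVP in the gas phase. Where does the step end? It ends in `COC(C)(C)C1=CC(F)(F)C1=O`, with a reaction energy of -81.4 kcal/mol between the separate, relaxed molecules of the two sides, in electronic energy at ωB97X-D/def2-SVP//B3LYP-D3(BJ)/def2-SVP in the gas phase.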